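The bonds to be made and broken in `Fc1ccc([C:6]#[CH:4])cc1.C[BH:3]C>>C[B:3](C)/[CH:4]=[CH:6]/c1ccc(F)cc1` lie at B3, H3, C4 and C6: B3-H3 breaks as the hydrogen H3 passes from boron to carbon, C6-H3 forms at the receiving carbon, C4-B3 forms at the neighbouring carbon, and C4-C6 drops from a triple to a double bond. The two partners are both neutral molecules, with no formal charge drawn on any atom. One is a terminal alkyne. Its end carbon, C4, carries a single hydrogen; its inner carbon, C6, carries a benzene ring, and that ring has a fluorine at the position para to C6. The other partner is dimethylborane, in which the three-coordinate boron B3 carries two methyl groups and the hydrogen H3. What is new in the product is one boron-carbon bond and one carbon-hydrogen bond on a carbon-carbon double bond: C4 now bears the dimethylboryl group beside its own hydrogen, and C6 bears the former H3 beside the fluorophenyl ring. The boryl group and the ring stand on opposite sides of that double bond, the (E) form as drawn.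

For this reaction's class there is a card (the numbers of one class's reactions, counted together), made from 32 reactions that we computed ourselves; as drawn, each is a hydroboration of an alkyne by a free monomeric borane, boron and hydrogen adding to one side over four centres; all of them pair a terminal alkyne with dimethylborane, or methoxyethyne with catecholborane; for each the path counted is the one that forms the new stereogenic double bond in the (E) form. Measured from the separated molecules, every barrier here is an electronic energy at ωB97M-V/def2-TZVP//B3LYP-D3(BJ)/def2-SVP in the gas phase. The card's median barrier is 1.6 kcal/mol, and eight of ten of its barriers lie between 0.0 kcal/mol and 3.4 kcal/mol. How far the median of the others carries as an estimate, the members show: left out in turn and given it, they are missed by 1.6 kcal/mol on the mean; for 84% of them it lies within two kcal/mol. For this reaction the estimate, the median of the other members, is 1.6 kcal/mol. This reaction's calculated barrier is 2.9 kcal/mol. The range of eight in ten of the card's barriers has this one inside it. By 1.3 kcal/mol the estimate is too low: a miss about as large as the card's mean error, 1.6 kcal/mol. At the saddle point, the card has C4-B3 between 1.74 Å and 1.82 Å in eight of ten reactions and estimates 1.77 Å; calculated: 1.81 Å; the card has C6-H3 between 1.85 Å and 1.97 Å in eight of ten reactions and estimates 1.87 Å; calculated: 1.95 Å; the card has B3-H3 between 1.23 Å and 1.25 Å in eight of ten reactions and estimates 1.25 Å; calculated: 1.24 Å.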